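Which bonds have to be made and broken in `Cl/[CH:2]=[CH:5]/[CH:6]=[CH2:1].O=C1C=C(Cl)C(=O)[CH:7]=[CH:9]1>>O=C1C=C(Cl)C(=O)[C@H:7]2[CH2:1][CH:6]=[CH:5][C@H:2](Cl)[C@@H:9]12`?

As drawn, from left to right, this step is a Diels-Alder reaction.

Two bonds have to be made, C1-C7 and C2-C9, and neither of them exists in the starting molecules. No bond is broken outright: the other changes are changes of bond order between atoms that stay joined. C1-C6 drops to a single bond, C5-C2 drops to a single bond, C7-C9 drops to a single bond, and C6-C5 rises to a double bond.

Now look at what each molecule brings. The open-chain molecule is a diene, four carbons in a row in the sequence C2, C5, C6, C1, with its double bonds at C5-C2 and C1-C6. At one end, C1 is a methylene end with two hydrogens. At the other end, C2 carries one hydrogen and a chlorine. The second molecule is a quinone: a six-membered ring with two carbonyl groups opposite each other and two ring double bonds. One of these is C7-C9, where each carbon carries one hydrogen and is bonded to a carbonyl carbon. The other ring double bond bears the second chlorine and stays as it is.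

In the calculation the transition state is exo, and at that saddle point the reacting atoms form a ring of six atoms.

The product has a new six-membered ring, fused to the quinone ring at C7 and C9, and its one double bond is C6-C5. C1 is now a methylene group within that ring, C2 bears its chlorine and one hydrogen, and C7 and C9 each bear one hydrogen.

On geometries from B3LYP-D3(BJ)/def2-SVP throughout: electronic energies in the gas phase, with barriers from the separated molecules.

From B3LYP/def2-SVP to B3LYP-D3(BJ)/def2-SVP this step's barrier goes from 22.1 kcal/mol to 10.0 kcal/mol: by -12.1 kcal/mol.

Among the 3,831 steps of its class computed alike the median move is -10.5 kcal/mol; between -12.3 kcal/mol and -9.0 kcal/mol lie eight of ten: this step lies inside that span.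

Add the class's median to a barrier at B3LYP/def2-SVP: in eight of ten or more of these steps the sum lay within 1.8 kcal/mol of the barrier at B3LYP-D3(BJ)/def2-SVP; on a next step of the class allow for as much.

For this step the sum is 11.6 kcal/mol and the barrier at B3LYP-D3(BJ)/def2-SVP 10.0 kcal/mol: 1.6 kcal/mol apart, within the allowance.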